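The moving part is a single bond between two aromatic rings. Which of these molecules needs the taller barrier to carry that bond through its turn? Here is case A, `O=C(O)c1nc2c(c[c:3]([N+:8]([O-])=[O:1])[c:7](-[n:2]3[c:4]([CH3:5])nc[cH:6]3)[cH:9]2)nc1O`, and here is case B, `O=C(NO)c1ccc(Cn2c3ccc[cH:18][c:13]3[c:15](-[c:17]3[cH:14]nc[n:20]3[CH3:19])[cH:16]2)cc1`.

Each shows the passage of two joined aromatic rings through one plane. What is alike sits at one end of each axis: both molecules carry a five-membered imidazole ring there, with a methyl group on one of its atoms beside the axis. What differs is how that ring is attached. In case A it joins through its ring nitrogen N2 to C7, an atom of the benzene half of a quinoxaline. In case B it joins through its ring carbon C17 to C15, an atom of the five-membered half of an indole. Geometries and energies rest on the neural network potential OrbMol v2.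

Start with case A, and read the neighbours of the axis before any energy. Next to the axis of case A, C4 bears a methyl group, C6 bears a hydrogen, C3 bears a nitro group and C9 bears a hydrogen. Going through the plane brings C4 of case A past C9 and C6 past C3. Now follow the path from minimum to minimum. In the first minimum the twist about N2-C7 of case A is about 75°, at the transition state 0°, in the second minimum about 75°. The dihedral angle C4-N2-C7-C3 of case A is 180° at the saddle. N2-C7 of case A moves from 1.41 Å through 1.42 Å in the transition structure to 1.41 Å. Read the labels next: H5 is one of the methyl hydrogens on C4, H9 sits on C9, H6 sits on C6, and N8 is the nitrogen of the nitro group. Where C4 of case A passes C9, H5···H9 closes to 2.00 Å at the saddle point. Where C6 of case A passes C3, the nearest approach is H6···N8 at 2.17 Å. One further motion belongs to this path. A turn about C3-N8 of case A comes with the motion. The zero is the starting minimum, with gas-phase electronic energy. Over this path the calculation finds a 10.5 kcal/mol barrier for case A. Each barrier comes from one starting conformer only. The end minus the start of case A is 0.0 kcal/mol, too little to call one the lower.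

Case B gets the same reading. Of the four atoms beside the axis of case B, N20 bears a methyl group, C14 bears a hydrogen, C13 belongs to a fused ring and C16 bears a hydrogen. In the flat form of case B N20 lines up with C16, and C14 with C13. Its path runs the same way. The twist about C17-C15 of case B is about 40° in the first minimum, 0° at the saddle point and about 45° in the second minimum. The dihedral angle N20-C17-C15-C13 of case B is 180° at the transition state. C17-C15 of case B keeps the value 1.46 Å from start to end. The angle C17-C15-C13 of case B stays at 126° throughout. Here H19 is one of the methyl hydrogens on N20, H16 sits on C16, H14 sits on C14, and H18 sits on the benzene ring of the indole, on the carbon bonded to C13. Where N20 of case B passes C16, the nearest approach is H19···H16 at 2.22 Å. At the saddle point, where C14 of case B meets C13, H14···H18 is down to 1.98 Å. The same scale assigns a 2.0 kcal/mol barrier for case B. The end of case B lies at 0.1 kcal/mol against the start, which counts as level.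

Now put the barriers side by side to answer your question. The barrier of case A is 8.5 kcal/mol higher than that of case B. Keep both whole drawings in view when you read that gap. The molecules differ in more than the groups next to the axis. Case A carries a carboxylic acid and a hydroxyl group on its pyrazine half, and case B carries a benzyl group on the indole nitrogen, ending in a hydroxamic acid. A single transition state was located in each molecule, and more may exist. Each path here is the passage through the plane described above. The potential stands in for ωB97M-V with def2-TZVPD.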